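`COC(=O)[c:3]1[n:9][n:1][cH:6][n:4][n:8]1.CS[C:10]#[C:11]C`

An ester group sits on C3 of `COC(=O)[c:3]1[n:9][n:1][cH:6][n:4][n:8]1` and a hydrogen on C6, the ring carbon across from it; in `CS[C:10]#[C:11]C` a methylthio group sits on C10 and a methyl group on C11. Written out, the step is `COC(=O)[c:3]1[n:9][n:1][cH:6][n:4][n:8]1.CS[C:10]#[C:11]C>>COC(=O)[C@:3]12[N:9]=[N:1][C@H:6]([N:4]=[N:8]1)[C:11](C)=[C:10]2SC`. The step drawn here, read from left to right, is a Diels-Alder reaction of an azine with an alkyne.

The ring of the first molecule has six atoms, four of them nitrogen and two of them carbon, and the ester is a methyl ester. The second molecule is an open chain built around one carbon-carbon triple bond. On the product side stands one molecule, `COC(=O)[C@:3]12[N:9]=[N:1][C@H:6]([N:4]=[N:8]1)[C:11](C)=[C:10]2SC`, made of both reactants with nothing split off. Its carbons C3 and C6 are bridgeheads, joined by three bridges of two atoms each: N9 and N1, N8 and N4, C10 and C11. Two bonds are new, and both run between the two reactants: C3-C10 forms, and C6-C11 forms. That pairs the carbon with the ester group to the carbon with the methylthio group, and the carbon with the hydrogen to the carbon with the methyl group. Nothing is cut in two, as drawn. C10-C11 drops to a double bond. C3-N8, C3-N9, N4-C6 and N1-C6 drop to single bonds. N9-N1 and N8-N4 rise to double bonds.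

The geometries, the harmonic frequencies and the energies all come from one level, B3LYP-D3(BJ)/def2-SVP in the gas phase; a reaction energy here is the product side's energy less the reactant side's, taken between the separate, relaxed molecules of the two sides; the class is one in which two molecules become one; ideal gases, 1 atm for each species, 298.15 K: so the free energies are defined; the entropy term is the step's change of entropy times minus the temperature, and entropy that is lost gives that term a plus sign. A correction of +19.5 kcal/mol leads from this step's reaction energy of -43.2 kcal/mol in electronic energy to -23.7 kcal/mol in free energy. One molecule is left where two moved and turned freely, their lost motion now vibration: the entropy term alone comes to +17.7 kcal/mol; zero-point energy and thermal enthalpy account for the other +1.8 kcal/mol of the correction. Whatever the class, over 30,148 computed steps in which two molecules become one, the largest with 28 non-hydrogen atoms, +18.1 kcal/mol is the median correction, and from +16.0 kcal/mol to +19.8 kcal/mol lie four in five; where no class is known, the rule by the count of molecules serves: add 18.1 kcal/mol to the electronic reaction energy and keep a margin of 2.1 kcal/mol. That count is mostly of cycloadditions, though, and a whole class of any kind can lie outside its margin, often at about 15 kcal/mol. For the 182 steps counted in this class alone the correction has a median of +17.7 kcal/mol and spans +15.7 kcal/mol to +19.3 kcal/mol in four cases of five; this step lies over that range. The class's own rule puts the reaction energy in free energy of a further step of the class at its electronic reaction energy plus 17.7 kcal/mol, margin 2.0 kcal/mol (that range's widest reach from the median: at least four in five of the counted corrections are inside that margin); what the margin covers is the correction's spread, not the error of a reaction energy. For this step the count of molecules alone leads to -25.1 kcal/mol, the calculation to -23.7 kcal/mol: a gap of 1.4 kcal/mol, inside the count's margin of 2.1 kcal/mol. With the class known, -43.2 kcal/mol plus 17.7 kcal/mol comes to -25.5 kcal/mol, which leaves 1.8 kcal/mol to the computed -23.7 kcal/mol, inside the class's margin of 2.0 kcal/mol; of the two the rule by the count of molecules lands nearer; since the class's margin is the longer side of the class's range, a step beyond the end nearer the median can still lie inside that margin.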